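The question is how far along its path the saddle point of the step `CC(C)(C)[C@H]1C[C@H:9]2[N:6]=[N:2][C@:1]1(C)[N:4]=[N:5]2>>CC(C)(C)[C@H]1C[CH:9]=[N:6][N:2]=[C:1]1C.[N:5]#[N:4]` lies, how that goes with the reaction energy, and whether this step goes with its class.

As drawn, C1 carries a methyl group and C9 carries a hydrogen atom. The ring carbon next to C1 carries a tert-butyl group and one hydrogen atom. The ring carbon next to C9 is a methylene group, and it is bonded to the carbon with the tert-butyl group. C1 thus has four neighbours other than hydrogen: the methyl carbon, the ring carbon with the tert-butyl group, N2 and N4. C9 has three: the methylene carbon, N5 and N6. The two carbons that hold the departing nitrogen atoms therefore differ in what they bear.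

As drawn, from left to right, this step is a retro-Diels-Alder loss of dinitrogen from the bicyclic adduct of an azine and an alkene.

The reactant is a bicycle with C1 and C9 as its bridgeheads. Three bridges of two atoms each join them: N2 and N6; N4 and N5; and the two carbons of the saturated bridge. Any two of these bridges make up a six-membered ring. Each nitrogen bridge holds a nitrogen-nitrogen double bond.

In this step, C1-N4 breaks and N5-C9 breaks, so two bonds break, and the drawing has no bond that forms between atoms previously unbonded. N4 and N5 leave as dinitrogen, `[N:5]#[N:4]`, and N4-N5 rises to a triple bond. In the remaining ring, C1-N2 rises to a double bond and C9-N6 rises to a double bond, while N6-N2 drops to a single bond. The product `C[C:1]1=[N:2][N:6]=[CH:9]C[C@@H]1C(C)(C)C` is a six-membered ring made up of C1, N2, N6, C9, the methylene carbon and the carbon with the tert-butyl group. Its two carbon-nitrogen double bonds flank the N6-N2 single bond. The methyl group stays on C1 and the hydrogen atom stays on C9. The carbon with the tert-butyl group is a stereocentre on both sides of the arrow, whereas C1 and C9 are stereocentres in the reactant alone.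

At B3LYP-D3(BJ)/def2-SVP in the gas phase: electronic energies, counted from the minimum at the reactant end of the path; a bond's progress is the share made of its change in Wiberg bond order between the path's two ends. This step's barrier is 9.1 kcal/mol and its reaction energy -37.0 kcal/mol. The saddle point in numbers: C1-N4 1.85 Å (bond order 0.53) and N5-C9 1.78 Å (bond order 0.59). The 376 steps of its class, computed alike, have a median of 39% for how far the two breaking bonds have come at the saddle point, and eight of ten lie between 36% and 42%; here it is 42% on the mean: this step lies at the upper edge of that span, within a point of its end. Of these steps the half with a reaction energy of -35.3 kcal/mol or under has its saddle points at a median of 38%, the other half at 39%: within a point of each other: in this class the two halves do not part; this step is of the more downhill half. Its class beside two others computed alike, in the order of their median reaction energies; each gives that median and the median of how far the bonds have come at the saddle points: this step's own class, 376 steps: -35.3 kcal/mol, 39%; 210 steps of the kind an electrocyclic ring opening of a cyclobutene: -9.5 kcal/mol, 45%; 213 steps of the kind a 1,5-shift of an acyl group between the two oxygens of an enol ester of a 1,3-dicarbonyl compound: +0.2 kcal/mol, 50%. In this step's class the bonds have come within 3 points of the class's median in eight of ten or more of the steps: so much to allow for on a next step of the class.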